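What does the drawing itself say, before any energy? The methoxymethyl member runs as `C=C/[CH:9]=[N+:6](/C)[CH2-:4].COCC[C:7]#[CH:1]>>C=C[C@H:9]1[N:6](C)[CH2:4][CH:1]=[C:7]1CCOC`, and the 3-furyl member as `C=C/[CH:9]=[N+:6](/C)[CH2-:4].c1cc(C[C:7]#[CH:1])co1>>C=C[C@H:9]1[N:6](C)[CH2:4][CH:1]=[C:7]1Cc1ccoc1`. In both, C4, the methylene end on N6, has to bond to the terminal alkyne carbon C1, while C9, which carries the vinyl group, has to bond to the internal alkyne carbon C7. The two new bonds close a ring of five atoms in the drawn product. Only the group on C7 changes, and C7 is an atom that gains a bond. In the methoxymethyl member that group is a two-carbon chain ending in a methoxy oxygen; in the 3-furyl member it is a methylene joined to a furan ring. Either way, a saturated methylene stands directly on C7.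

What should this change do? The forecaster reasoned that both groups would reach the reacting carbons only through saturated bonds. It argued that the furan ring would withdraw slightly more by induction than the ether chain. The forecaster expected a small extra attraction between that ring and the other partner at the transition state. Each effect should be tiny, and all should point the same way. The forecaster expected the 3-furyl member to have a marginally lower barrier, but it concluded that the two barriers would be effectively the same.

One convention comes in here: unless the sentence names something else, read every energy as electronic energy at ωB97M-V/def2-TZVP on geometries from B3LYP-D3(BJ)/def2-SVP in the gas phase and every barrier as measured from the separated molecules. On the order of the two barriers, the blind forecast that the two barriers would come out about the same does not hold: the barrier in electronic energy above the separated molecules at ωB97M-V/def2-TZVP//B3LYP-D3(BJ)/def2-SVP in the gas phase for the 3-furyl member, -1.0 kcal/mol, is lower than that for the methoxymethyl member, 3.0 kcal/mol. The blind forecast of 0.6 kcal/mol for the gap between the two barriers in electronic energy above the separated molecules at ωB97M-V/def2-TZVP//B3LYP-D3(BJ)/def2-SVP in the gas phase came out 3.4 kcal/mol too small. In the calculation, the barrier in electronic energy above the separated molecules at ωB97M-V/def2-TZVP//B3LYP-D3(BJ)/def2-SVP in the gas phase of the 3-furyl member lies 4.0 kcal/mol below that of the methoxymethyl member.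

What has to be known next is how each transition state is built. The varied group stands on C7. The bonds to ask about are C9-C7 and C4-C1. In the optimised structure, C4-C1 at the transition state of the methoxymethyl member, 2.31 Å, is shorter than C9-C7, 2.66 Å. And the 3-furyl member? C4-C1 at the transition state of the 3-furyl member, 2.30 Å, is shorter than C9-C7, 2.63 Å.

Distances alone leave a question open: how far has each forming bond come, and how evenly? For that, bond orders are Wiberg bond orders in the IAO basis, at B3LYP-D3(BJ)/def2-SVP. Setting the two members side by side, the two members are about the same in the C9-C7 distance, the C4-C1 distance, the mean share of their change in bond order that the two forming bonds have made and the synchronicity, all at the transition state. The transition state is early in both members.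

Where does the step end? The reaction energy in electronic energy between the separate, relaxed molecules of the two sides at ωB97M-V/def2-TZVP//B3LYP-D3(BJ)/def2-SVP in the gas phase for the 3-furyl member, -84.3 kcal/mol, is lower than that for the methoxymethyl member, -81.1 kcal/mol.

How far does the difference in barriers hang on the method? The barrier in electronic energy above the separated molecules at B3LYP-D3(BJ)/def2-SVP in the gas phase for the 3-furyl member, -4.1 kcal/mol, is lower than that for the methoxymethyl member, -0.1 kcal/mol.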